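Look at the drawing and at what sits on the reacting atoms: `C=C[CH:7](C[C:5](C)=[O:6])[OH:8]>>C=C[C:7](C[CH:5](C)[OH:6])=[O:8]`. C7 carries a vinyl group, a hydroxyl group made of O8 and H8, and the hydrogen H7; C5 carries a methyl group and the carbonyl oxygen O6, and one methylene group links C7 to C5. The steps classed with this one are steps that start from one molecule, taken from two public data sets and computed anew; they share one pattern of bonds with it: a carbon-hydrogen bond forms, a hydrogen-oxygen bond forms, a carbon-hydrogen bond breaks, a hydrogen-oxygen bond breaks, a carbon-oxygen single bond becomes a double bond and a carbon-oxygen double bond becomes a single bond. The class takes in which changing bonds share an atom and leaves out all else in a structure; in size the members go up to 10 non-hydrogen atoms.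

What have you got here? One molecule, `C=C[CH:7]([OH:8])C[C:5](C)=[O:6]`, which is an alcohol and a ketone at once, with the alcohol carbon and the carbonyl carbon two bonds apart through that methylene group. Where does each hydrogen go? H7 leaves C7 for C5: C7-H7 breaks and C5-H7 forms. H8 leaves O8 for O6: O8-H8 breaks and O6-H8 forms. What happens to the two carbon-oxygen bonds? C7-O8 rises to a double bond, and C5-O6 drops to a single bond. At the saddle point, the reacting atoms form a ring of six atoms. And what is new in the product, `C=C[C:7](=[O:8])C[CH:5](C)[OH:6]`? The ketone now stands on C7, beside the vinyl group, and C5 is the alcohol carbon, bearing the former H7, the methyl group and O6 with the former H8 on it.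

Counted from the minimum at the reactant end of the path: electronic energies, gas phase, geometries from B3LYP-D3(BJ)/def2-SVP throughout. Between B3LYP-D3(BJ)/def2-SVP and ωB97M-V/def2-TZVP this step's barrier moves by +4.6 kcal/mol: from 53.4 kcal/mol to 58.0 kcal/mol. Eight of ten of the 80 steps of its class computed alike show a move between +1.9 kcal/mol and +5.4 kcal/mol, with a median of +3.2 kcal/mol: this step lies inside that span. What carries over to a next step computed alike is the barrier at B3LYP-D3(BJ)/def2-SVP plus the class's median, with an allowance of 2.2 kcal/mol, as an estimate of the barrier at ωB97M-V/def2-TZVP: the sum lay that near in eight of ten or more of the steps counted. Taken as it is, this step's barrier at B3LYP-D3(BJ)/def2-SVP misses the one at ωB97M-V/def2-TZVP by 4.6 kcal/mol; once the median is added the distance is 1.4 kcal/mol (the sum: 56.6 kcal/mol): within the allowance. This step is itself among the 80 steps counted.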